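Of the reacting atoms in `[N-:9]=[N+:6]=[O:7].c1cncc([C:4]#[CH:1])c1>>c1cncc(-[c:4]2[n:9][n:6][o:7][cH:1]2)c1`, C4 carries a pyridine ring and C1 a hydrogen, while N9 and O7 are the bare ends of the nitrous oxide chain. The step drawn here, read from left to right, is a 1,3-dipolar cycloaddition of nitrous oxide to an alkyne. The left side holds two molecules. Nitrous oxide, `[N-:9]=[N+:6]=[O:7]`, is an open chain of three atoms in which N6 stands at the centre with a double bond to each neighbour; the formal charges are minus on N9 and plus on N6. The second molecule, `c1cncc([C:4]#[CH:1])c1`, is a terminal alkyne with a triple bond between C1 and C4. Its pyridine ring is attached through the carbon that has one further ring carbon between it and the ring nitrogen. The right side is a single molecule, `c1cncc(-[c:4]2[n:9][n:6][o:7][cH:1]2)c1`, whose five-membered ring runs O7, N6, N9, C4, C1 and carries no formal charges. Two bonds are new there: O7-C1 joins the oxygen end of the chain to the hydrogen-bearing carbon, and N9-C4 joins the nitrogen end to the carbon bearing the pyridine ring. No pair of bonded atoms is separated in the drawing. O7-N6 drops to a single bond, and the triple bond between C1 and C4 is gone, with a double bond linking these atoms in the new ring. A reaction energy is the difference between the separate, relaxed molecules of the two sides; electronic energies in the gas phase are used throughout; the two levels differ in how the energy is computed, not in the structures: the geometries are those of B3LYP-D3(BJ)/def2-SVP. At B3LYP-D3(BJ)/def2-SVP this step's reaction energy is -44.4 kcal/mol; at B3LYP-D3(BJ)/def2-TZVP it is -38.6 kcal/mol; the shift is +5.8 kcal/mol. Within the class, over 119 counted steps, the shift has a median of +5.8 kcal/mol, eight of ten from +5.3 kcal/mol to +6.3 kcal/mol; this step is among those counted and lies inside that span. On a further step of the class, add 5.8 kcal/mol to its reaction energy at B3LYP-D3(BJ)/def2-SVP to estimate the one at B3LYP-D3(BJ)/def2-TZVP, give or take 0.5 kcal/mol (how far that span reaches from its median); what the margin covers is the shift's spread among the counted steps, not the error of either level. On this step -44.4 kcal/mol plus 5.8 kcal/mol gives -38.6 kcal/mol, which is the value computed at B3LYP-D3(BJ)/def2-TZVP to the tenth; the rule aside, 5.8 kcal/mol separates the value at B3LYP-D3(BJ)/def2-SVP from the value at B3LYP-D3(BJ)/def2-TZVP.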